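How far along its path does the saddle point of this step lie, and does the step go with the others of its class?

Let us begin with the drawing and read it slowly, atom by atom: `C[C:7](=[O:8])[C@@H:5](C1CC1)[Si:3](C)(C)C>>C/[C:7]([O:8][Si:3](C)(C)C)=[CH:5]/C1CC1`. On the left stands a ketone. Its carbonyl carbon, C7, carries a methyl group and a double bond to O8, and its third bond runs to C5. C5 is the carbon next to the carbonyl, a stereocentre as drawn, and it bears three things besides C7: a hydrogen, a cyclopropyl group and Si3. Si3 is the silicon of a trimethylsilyl group, so three methyl groups sit on it and its fourth bond runs to C5. O8 carries nothing beyond C7.

As drawn, from left to right, this step is a 1,3-shift of a silyl group from carbon to oxygen.

Now follow the atoms across the arrow. On the right, the same silicon with the same three methyl groups stands on O8, and C5 still holds its hydrogen and its cyclopropyl group. Si3-O8 forms and Si3-C5 breaks. Those are the two bonds made or lost outright, and both end on the same silicon atom. Between them lies the chain of C5, C7 and O8, with the silicon at one end of it on the left and at the other end on the right. Along that chain, C5-C7 rises to a double bond and C7-O8 drops to a single bond. The methyl group on C7 and the cyclopropyl group on C5 stay where they are, so each now sits on a carbon of the new double bond. The product is a silyl enol ether: C7 bears the methyl group and the silylated oxygen, and C5 bears the hydrogen and the cyclopropyl group. C5 has three neighbours in the product, so it is a stereocentre on the left side of the arrow alone. Reactant and product are isomers, both neutral as drawn, and the whole change runs over the four atoms Si3, C5, C7 and O8.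

Energies are electronic, at B3LYP-D3(BJ)/def2-SVP in the gas phase, counted from the minimum at the reactant end of the path; how far a bond has come means the share made of its change in Wiberg bond order between the path's two ends. 37.7 kcal/mol is the barrier, -10.0 kcal/mol the reaction energy. The saddle point has Si3-O8 at 2.01 Å (bond order 0.36) and Si3-C5 at 2.32 Å (bond order 0.34). The 136 steps of its class, computed alike, have a median of 54% for how far the two forming and breaking bonds have come at the saddle point, and eight of ten lie between 52% and 55%; here it is 52% on the mean: this step lies at the lower edge of that span, within a point of its end. These steps split at their median reaction energy, -7.9 kcal/mol: the more downhill half has its saddle points at a median of 53%, the other half at 54%: within a point of each other: in this class the two halves do not part; this step is of the more downhill half. Taken class by class, 154 classes computed alike: the classes' saddle points lie at a median of 26% in the third with the most downhill median reaction energies (-108.0 kcal/mol to -35.0 kcal/mol), 39% in the middle third, 51% in the third at the uphill end (-10.0 kcal/mol to +38.3 kcal/mol); this step's class, at -7.9 kcal/mol, belongs to the last third; for related steps textbooks know this direction, the more downhill the earlier the saddle point, as the Hammond postulate. Eight of ten or more of the steps of this step's class keep within 2 points of its median; allow for as much on a next step of the class.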